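Which bonds change in the step `[CH:9]#[N+:8][CH2-:7].CC(=O)O[CH:3]=[C:1](C)C>>CC(=O)O[C@H:3]1[CH:9]=[N:8][CH2:7][C:1]1(C)C`, and how does the calculation place its barrier?

The bonds to be made are C9-C3 and C7-C1, and C3-C1 drops to a single bond. The step drawn here, read from left to right, is a 1,3-dipolar cycloaddition of a nitrile ylide to an alkene.

The nitrile ylide is `[CH:9]#[N+:8][CH2-:7]`, an open chain of three heavy atoms. Its end atom C9 carries one hydrogen and a triple bond to N8. N8 bears the formal positive charge and a single bond to C7, and C7 is a methylene end with the formal negative charge. The alkene is `CC(=O)O[CH:3]=[C:1](C)C`, and its double bond runs between C3 and C1. C3 carries one hydrogen and the oxygen of an acetate ester group. C1 carries two methyl groups and no hydrogen. The pairing of the ends is fixed by the drawing: C9 is joined to C3, the carbon with the ester oxygen, and C7 is joined to C1, the carbon with the two methyl groups. N8 stays in the middle of its chain and gains no new partner. No bond drawn in either molecule breaks outright, and the ester group and the methyl groups stay on their carbons.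

The product is `CC(=O)O[C@H:3]1[CH:9]=[N:8][CH2:7][C:1]1(C)C`. New in it is a five-membered ring of four carbons and one nitrogen, closed by C9-C3 and C7-C1. The triple bond of the ylide is now a double bond, and both formal charges are gone. C3 is a stereocentre bearing its hydrogen and the ester oxygen, C1 is a quaternary carbon, and C7 is a ring methylene.

Barriers from the separated molecules, in electronic energy, in the gas phase, on geometries optimised at B3LYP-D3(BJ)/def2-SVP. From B3LYP/def2-SVP to B3LYP-D3(BJ)/def2-SVP this step's barrier goes from 16.6 kcal/mol to 8.8 kcal/mol: by -7.8 kcal/mol. For that change the class's median is -7.1 kcal/mol over 102 steps computed alike; eight of ten lie between -8.1 kcal/mol and -6.3 kcal/mol; this step lies inside that span. A next step of this class computed alike: its barrier at B3LYP/def2-SVP plus the class's median, give or take 1.0 kcal/mol, is what to expect at B3LYP-D3(BJ)/def2-SVP: it held in eight of ten or more of these steps. This step's own sum, 9.5 kcal/mol, misses its barrier at B3LYP-D3(BJ)/def2-SVP by 0.7 kcal/mol: within the allowance.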